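The step as drawn, `CN([N:9]=[O:5])[O:7][C:3](N)=O>>CN([N+:9](=[O:5])[C:3](N)=O)[O-:7]`, has a carbonyl carbon bearing an amino group and a nitroso nitrogen among its reacting atoms. A carbon-nitrogen bond forms and a carbon-oxygen bond breaks: this pattern the step shares with the other members of its class, steps that start from one molecule, all from two public data sets, all recomputed alike. The class takes in which changing bonds share an atom and leaves out all else in a structure; in size the members go up to 10 non-hydrogen atoms. The reactant is one open-chain molecule with no formal charges, built round a central nitrogen that carries three groups: a methyl group, the nitroso group made of N9 and O5, and O7. O7 joins that nitrogen to C3, the carbon of a carbamate unit that also bears an amino group and a carbonyl oxygen. N9 has two neighbours, the central nitrogen and O5, the latter by a double bond. C3 and N9 stand at the two ends of a chain that runs through O7 and the central nitrogen. In the same step C3-O7 breaks and C3-N9 forms, so the carbonyl carbon with its amino group passes from O7 to N9. The product has C3-N9 as its new bond: N9 now bears C3, O5 and the central nitrogen and carries a formal positive charge, while O7, bonded to the central nitrogen alone, carries a formal negative charge. Barriers from the minimum at the reactant end of the path, in electronic energy, in the gas phase, on geometries optimised at B3LYP-D3(BJ)/def2-SVP. The barrier of this step: 35.7 kcal/mol at B3LYP-D3(BJ)/def2-SVP; 41.4 kcal/mol at ωB97M-V/def2-TZVP; the move, +5.7 kcal/mol. The 120 steps of its class computed alike show -0.6 kcal/mol in the median for that change, eight of ten between -2.1 kcal/mol and +3.6 kcal/mol: this step lies over the upper end of that span. The class's median move, -0.6 kcal/mol, is smaller than the allowance, so it is the allowance that counts; for a next step computed alike expect the barrier at ωB97M-V/def2-TZVP within 4.2 kcal/mol of its barrier at B3LYP-D3(BJ)/def2-SVP plus the class's median: the sum lay that near in eight of ten or more of the steps counted. This step itself: 35.7 kcal/mol at B3LYP-D3(BJ)/def2-SVP against 41.4 kcal/mol at ωB97M-V/def2-TZVP, 5.7 kcal/mol apart; with the median added 35.1 kcal/mol, 6.3 kcal/mol apart: outside the allowance; here the barrier at B3LYP-D3(BJ)/def2-SVP taken as it is lies nearer than the sum. This step belongs to the 120 steps counted.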